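`OC[C:9]([CH2:7][O:1][CH:3]=[CH2:2])=[CH2:6]>>OC[C:9](=[CH2:7])[CH2:6][CH2:2][CH:3]=[O:1]`

`CC(=O)N[C:9]([CH2:7][O:1][CH:3]=[CH2:2])=[CH2:6]>>CC(=O)N[C:9](=[CH2:7])[CH2:6][CH2:2][CH:3]=[O:1]`

The two reactions shown share their class: either one, taken from left to right as drawn, is a Claisen-type [3,3]-sigmatropic rearrangement of an allyl vinyl or allyl aryl ether, sulfide or amine.

The two structures differ in one group: the substituent on C9 is hydroxymethyl in the hydroxymethyl member and acetamido in the acetamido member. On the left-hand side of each reaction stands an ether. Its oxygen O1 carries a vinyl unit, with C3 double-bonded to C2, and on its other side O1 is joined to the methylene carbon C7. C7 is bonded to C9, and C9 is double-bonded to the terminal methylene carbon C6. On the right-hand side of each reaction stands an open-chain aldehyde, with C3 as the carbonyl carbon and O1 as its oxygen. Its carbon chain links C3, C2, C6 and C9 in that order, and C7 is now a terminal methylene carbon double-bonded to C9. In both reactions, C2-C6 is a new bond and O1-C7 is lost. C3-O1 rises to a double bond, as does C7-C9, while C2-C3 drops to a single bond, as does C9-C6. On each side the changed group stands on C9, itself an atom whose bonds change and a neighbour of both C6 and C7. The hydroxymethyl group is attached to C9 through its carbon, the acetamido group through its nitrogen.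

Either member's reaction energy is a difference between the reactant and the product, each at its lowest located minimum: right-hand side less left-hand side; the structures of reactants and products were optimised once, at B3LYP-D3(BJ)/def2-SVP, and both levels use them; lower means more negative or less positive, and a lower member is named only where the two differ by more than 1.0 kcal/mol; the four reaction energies are electronic energies, computed for the gas phase.

At B3LYP/def2-SVP the reaction energy of the hydroxymethyl member is -18.5 kcal/mol and that of the acetamido member -19.7 kcal/mol; the two differ by 1.2 kcal/mol, with the acetamido member the lower.

Taken at B3LYP-D3(BJ)/def2-SVP, the reaction energy is -20.1 kcal/mol in the hydroxymethyl member's case and -20.0 kcal/mol in the acetamido member's, 0.1 kcal/mol from each other: no lower member is named.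

Subtracting the hydroxymethyl member's reaction energy from the acetamido member's gives the energy of a formal exchange: the acetamido member's reaction forwards, the hydroxymethyl member's backwards.

The shifts from B3LYP/def2-SVP to B3LYP-D3(BJ)/def2-SVP are -1.6 kcal/mol (the hydroxymethyl member) and -0.3 kcal/mol (the acetamido member); with its sign, the difference is -1.2 kcal/mol before and +0.1 kcal/mol after the change, 1.3 kcal/mol apart.

The count for this class covers 1,479 pairs built from 1,517 reactions: signs aside, the median is 1.5 kcal/mol for a reaction energy's shift and 0.7 kcal/mol for a difference's change, and 1.5 kcal/mol bounds the change in eight pairs out of ten; ranking is possible at B3LYP/def2-SVP for 1,088 pairs: at B3LYP-D3(BJ)/def2-SVP the ranking comes out the same in 931, opposite in 5, too close to call in 152; this pair was itself counted.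

Looking ahead to the next pair of this class, estimate the difference at B3LYP-D3(BJ)/def2-SVP by the one at B3LYP/def2-SVP; eight times out of ten the two lie within 1.5 kcal/mol; in 931 of the 1,088 ranked pairs the lower member stays the same; for a single reaction energy the median shift is 1.5 kcal/mol, two times the difference's 0.7 kcal/mol or more; whether either level is right in itself, these counts do not say.

This pair's own difference changes by 1.3 kcal/mol between the two settings, within the rule's 1.5 kcal/mol; the ranking that can be given at B3LYP/def2-SVP, with the acetamido member lower, is too close to call at B3LYP-D3(BJ)/def2-SVP.

How often such an estimate holds was counted on some computed cases of the class; for further cases it may hold less often.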